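Look at the structure you have to work with: `Clc1cc(Cl)[cH:6][c:4]([NH:7][C:2]([CH2:1]Nc2nc(N3CCCC3)nc3ccccc23)=[O:5])c1` Start at the far end, at the pyrrolidine ring. Its nitrogen sits on a quinazoline, on the carbon between the two ring nitrogens. The carbon of that same ring next to the fusion carries an amino nitrogen with one hydrogen. From that nitrogen you step to the methylene carbon C1, then to the carbonyl carbon C2, which holds O5. Next comes N7, which bears H7 and the aromatic carbon C4. That carbon belongs to a benzene ring with two chlorine atoms, and C6 is one of the ring carbons beside C4.

What moves here? The motion is a rotation around the bond from carbon to nitrogen of an N-aryl amide. The axis is C2-N7, with O5 and C1 on its carbon end and H7 and C4 on its nitrogen end. Where do the numbers come from? The source of both geometries and energies is a neural network potential, OrbMol v2.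

Now, which group keeps company with O5 along the way? The side of O5 is held by C4 at the outset and by H7 at the finish. The dihedral angle O5-C2-N7-H7 is about 170° at the outset, 65° at the top and about 10° at the finish. The torsion angle O5-C2-N7-C4 reads -68° at the top, against about 10° at the outset and about 175° at the finish. At the top both groups on N7 lean toward O5, one on each face of the carbonyl plane.

What happens to the axis itself? C2-N7 runs from 1.37 Å through 1.45 Å at the top to 1.38 Å. Does N7 keep its shape? At the outset the total of the bond angles around N7 is 357°, at the top about 340°, at the finish 358°. And the other bonds at C2? C2-O5 passes from 1.21 Å through 1.19 Å at the top to 1.21 Å. C2-C1 comes to 1.51 Å at the top, against 1.53 Å at the outset and 1.53 Å at the finish.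

Does the ring on N7 take part? A turn about N7-C4 comes with the motion. The twist about N7-C4 (zero when flat) reads about 25° at the top, against about 20° at the outset and about 50° at the finish.

And what does the whole turn cost you? Counting starts at the first minimum, with gas-phase electronic energy. The profile gives a barrier of 17.3 kcal/mol. The path was followed from one starting conformer. The end lies 2.8 kcal/mol above the start, and the same profile gives 14.5 kcal/mol for the reverse step.

Keep in mind where these values come from. OrbMol v2 was trained to match ωB97M-V/def2-TZVPD. One last caution concerns the route itself. Only one of the two ways over the top was computed.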